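`C[C:5](=[CH2:2])[O:1][CH2:3]/[CH:9]=[CH:4]/Cc1ccccc1`

I begin with the groups on the reacting atoms. C5 carries a methyl group and a double bond to the methylene end C2. O1 joins C5 to the methylene carbon C3. C3 is bonded to C9, and C9 is double-bonded to C4, which carries a benzyl group. The reaction as drawn is `C[C:5](=[CH2:2])[O:1][CH2:3]/[CH:9]=[CH:4]/Cc1ccccc1>>C[C:5]([CH2:2][C@@H:4](Cc1ccccc1)[CH:9]=[CH2:3])=[O:1]`. As drawn, from left to right, this step is a Claisen-type [3,3]-sigmatropic rearrangement of an allyl vinyl or allyl aryl ether, sulfide or amine. C2-C4 forms and O1-C3 breaks. C5-O1 rises to a double bond and C3-C9 rises to a double bond. C2-C5 drops to a single bond and C9-C4 drops to a single bond. At the transition state the reacting atoms form a ring of six atoms, a chair.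

What should these groups do to the energy? The forecaster reasoned that the methyl group on C5 should stabilize a partial positive charge on the ether side. It reasoned that this donation should lower the barrier somewhat. The forecaster judged the net effect of the benzyl group on C4 to be small. The forecaster expected a ketone at C5 in place of an aldehyde. The forecaster thought a ketone a more stable carbonyl than an aldehyde. The forecaster argued that trading a carbon-oxygen single bond and an enol ether pi bond for a carbonyl pi bond and a carbon-carbon single bond should be strongly downhill.

Now I need energies. Energies are given in electronic energy at ωB97M-V/def2-TZVP//B3LYP-D3(BJ)/def2-SVP in the gas phase and a barrier is counted from the reactant at its lowest located minimum, unless something else is named. The saddle point stands at a barrier of 32.1 kcal/mol at ωB97M-V/def2-TZVP//B3LYP-D3(BJ)/def2-SVP in the gas phase, in electronic energy, above the reactant at its lowest located minimum. The blind forecast of 27.0 kcal/mol for the barrier in electronic energy above the reactant at its lowest located minimum at ωB97M-V/def2-TZVP//B3LYP-D3(BJ)/def2-SVP in the gas phase was 5.1 kcal/mol too low.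

That is the bare electronic value, and I take the other kinds of energy one at a time. Next comes a barrier of 30.7 kcal/mol at ωB97M-V/def2-TZVP//B3LYP-D3(BJ)/def2-SVP in the gas phase, in electronic energy with zero-point energy, above the reactant at its lowest located minimum. Then I take a barrier of 30.3 kcal/mol at ωB97M-V/def2-TZVP//B3LYP-D3(BJ)/def2-SVP in the gas phase, in enthalpy, above the reactant at its lowest located minimum. I move on to the free energy, where the calculation has a barrier of 32.5 kcal/mol at ωB97M-V/def2-TZVP//B3LYP-D3(BJ)/def2-SVP in the gas phase, in free energy (harmonic, 1 atm), above the reactant at its lowest located minimum. The treatment of low modes is the next switch, and it brings a barrier of 31.8 kcal/mol at ωB97M-V/def2-TZVP//B3LYP-D3(BJ)/def2-SVP in the gas phase, in free energy (low modes after Grimme, 1 atm), above the reactant at its lowest located minimum. The standard state of a free energy for a dissolved species is the reference concentration at which that species is counted. With that reference I reach a barrier of 31.8 kcal/mol at ωB97M-V/def2-TZVP//B3LYP-D3(BJ)/def2-SVP in the gas phase, in free energy (low modes after Grimme, 1 M), above the reactant at its lowest located minimum. The harmonic counterpart is a barrier of 32.5 kcal/mol at ωB97M-V/def2-TZVP//B3LYP-D3(BJ)/def2-SVP in the gas phase, in free energy (harmonic, 1 M), above the reactant at its lowest located minimum.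

Now the starting point of the count. The path has a minimum of its own at its reactant end. Counting from that point, I get a barrier of 29.5 kcal/mol at ωB97M-V/def2-TZVP//B3LYP-D3(BJ)/def2-SVP in the gas phase, in electronic energy, above the minimum at the reactant end of the path.

Last comes where the step leads. The step ends at a -19.3 kcal/mol reaction energy at ωB97M-V/def2-TZVP//B3LYP-D3(BJ)/def2-SVP in the gas phase, in electronic energy, between the reactant and the product, each at its lowest located minimum. The blind forecast of -20.0 kcal/mol for the reaction energy in electronic energy between the reactant and the product, each at its lowest located minimum at ωB97M-V/def2-TZVP//B3LYP-D3(BJ)/def2-SVP in the gas phase was 0.7 kcal/mol too low, which counts as a hit. I also note a -21.3 kcal/mol reaction energy at ωB97M-V/def2-TZVP//B3LYP-D3(BJ)/def2-SVP in the gas phase, in electronic energy, between the minima at the two ends of the path. I finish with a -19.7 kcal/mol reaction energy at B3LYP-D3(BJ)/def2-SVP in the gas phase, in electronic energy, between the minima at the two ends of the path.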